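`C1C[N+:1]([O-:7])=[CH:8]C1.C[C:2](C)=[CH:5]CC#N`

Start from the ring: at the saddle point the reacting atoms form a ring of five, N1, O7, C2, C5 and C8, and the reaction that brings them there is `C1C[N+:1]([O-:7])=[CH:8]C1.C[C:2](C)=[CH:5]CC#N>>C[C:2]1(C)[O:7][N:1]2CCC[C@@H:8]2[C@@H:5]1CC#N`. The step drawn here, read from left to right, is a 1,3-dipolar cycloaddition of a nitrone to an alkene.

Reading the structures: in the nitrone `[O-:7][N+:1]1=[CH:8]CCC1`, N1 stands in a five-membered ring, carries O7 and is double-bonded to C8. In the alkene `C[C:2](C)=[CH:5]CC#N`, C2 carries two methyl groups, C5 carries the cyanomethyl group, and a double bond joins C2 and C5. Two bonds form, C8-C5 and O7-C2. C8-N1 drops to a single bond, and C5-C2 drops to a single bond. The product `C[C:2]1(C)[O:7][N:1]2CCC[C@@H:8]2[C@@H:5]1CC#N` has two five-membered rings sharing C8-N1. The saddle point is endo, with the cyanomethyl group as the reference group.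

The saddle point and the minima on both sides were optimised at B3LYP-D3(BJ)/def2-SVP, the geometry's own level. M06-2X/6-311+G(d,p) and ωB97M-V/def2-TZVP are single points on those same geometries. Open questions for later me: what does each single point do to the barrier? How high is the barrier at each level? And what is the energy between the two sides of the arrow at each one?

Convention for these notes: unless something else is named, barriers are counted from the separated molecules and given in electronic energy, in the gas phase, at B3LYP-D3(BJ)/def2-SVP. Take the single points in the order just named. Going from B3LYP-D3(BJ)/def2-SVP to M06-2X/6-311+G(d,p)//B3LYP-D3(BJ)/def2-SVP, in electronic energy in the gas phase, raises the barrier, counted from the separated molecules, by 3.9 kcal/mol. Next, going from B3LYP-D3(BJ)/def2-SVP to ωB97M-V/def2-TZVP//B3LYP-D3(BJ)/def2-SVP, in electronic energy in the gas phase, raises the barrier, counted from the separated molecules, by 5.4 kcal/mol.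

With the shifts written down, on to the barriers themselves, in the same order of levels: one set of structures, the saddle point and the minima on both sides as optimised at B3LYP-D3(BJ)/def2-SVP, gives a barrier in electronic energy above the separated molecules in the gas phase of 7.0 kcal/mol at B3LYP-D3(BJ)/def2-SVP, 10.9 kcal/mol at M06-2X/6-311+G(d,p) and 12.4 kcal/mol at ωB97M-V/def2-TZVP.

Now the two ends of the path, level by level. The geometry's own level assigns the step a -29.5 kcal/mol reaction energy at B3LYP-D3(BJ)/def2-SVP in the gas phase, in electronic energy, between the separate, relaxed molecules of the two sides. The first single point assigns it a -35.3 kcal/mol reaction energy at M06-2X/6-311+G(d,p)//B3LYP-D3(BJ)/def2-SVP in the gas phase, in electronic energy, between the separate, relaxed molecules of the two sides. The second single point assigns it a -34.8 kcal/mol reaction energy at ωB97M-V/def2-TZVP//B3LYP-D3(BJ)/def2-SVP in the gas phase, in electronic energy, between the separate, relaxed molecules of the two sides.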